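On seeing the structures, the forecaster pictured a single rearrangement in which an amino group would be handed over within a ring of four reacting atoms. The structures themselves can be read plainly. The reactant `O=[C:2]1C[C:3]1(O)[NH:8][NH2:4]` is a three-membered carbon ring. C2 is its carbonyl carbon, and the neighbouring ring carbon C3 bears a hydroxyl group and the nitrogen N8, which in turn bears the terminal amino nitrogen N4. In the product `[H]/[N:8]=[C:3](\O)C[C:2](=O)[NH2:4]` the ring is open. Between the two drawings C3-C2 breaks, N4-N8 breaks, C2-N4 forms, and C3-N8 rises to a double bond. The four atoms C2, C3, N8 and N4 make up the ring of reacting atoms at the transition state.

The forecaster reasoned that opening the small ring would help the reaction. It thought that the carbonyl group would make C2 receptive to the lone pair on N4. The forecaster argued that the hydroxyl group and the lone pair on N8 would support the emerging double bond at C3. On the other side, the forecaster judged that cleaving a nitrogen-nitrogen single bond with no good leaving group would be costly. It reasoned that a four-membered cyclic arrangement would add to that cost, and that the imbalance between sigma bonds broken and sigma bonds formed would add further. The forecaster concluded that such shifts should be difficult, and that ring opening would temper the barrier only in part. For the geometry, both breaking bonds were expected to be stretched but not cleaved, with C3-C2 expected to be the longer of the two. The transition state as a whole was expected to be central.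

The geometry of the saddle point comes before any energy. The calculation gives lengths of 1.69 Å for C3-C2 and 1.77 Å for N4-N8 and 1.58 Å for C2-N4 at the transition state. The forecast that C3-C2 would be the longer of the two breaking bonds does not hold. For the electronic description a convention is needed: the bond orders are of Wiberg's kind, in the IAO basis and the charges are IAO charges, at B3LYP-D3(BJ)/def2-SVP on the data set's geometries. On the two breaking bonds the calculation finds that the bond order of N4-N8 at the transition state, 0.68, is larger than that of C3-C2, 0.58. The forming bond appears as C2-N4 with a bond order of 0.78 at the transition state, and the fourth bond of the ring of reacting atoms appears as C3-N8 with a bond order of 1.12. On how far each breaking bond has come: C3-C2 has made 36% of its change in bond order, and N4-N8 has made 34% of its change in bond order. For the new bond, C2-N4 has made 63% of its change in bond order. Two comparisons are given by the calculation: at the transition state, C3-C2 is less advanced than C2-N4, and at the transition state, C2-N4 is further along than N4-N8. For the three bonds as a group, on average the three forming and breaking bonds stand at 44% of their change in bond order at the transition state.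

The energies need their convention as well: what follows is electronic energy at B3LYP-D3/TZVP in the gas phase wherever nothing else is named, with each barrier counted from the reactant as the data set optimised it on its own. The saddle point and the energies, at B3LYP-D3/TZVP, come from the RGD1 data set, which assigned the saddle point to this reaction with a trained classifier and reports no path followed from it at a DFT level; ours, on the data set's geometries, are the bond orders and charges, at B3LYP-D3(BJ)/def2-SVP. The data set lists this step in the opposite direction: the side told here as the reactant is the one that it lists as the product, and the barrier told here is counted from the data set's own energies of the saddle point and of that side. For the step as told above, the calculation gives a barrier in electronic energy at B3LYP-D3/TZVP in the gas phase (above the reactant as the data set optimised it on its own) that comes to 47.7 kcal/mol. Between the two sides it gives a reaction energy in electronic energy at B3LYP-D3/TZVP in the gas phase (between the molecules of the two sides, each as the data set optimised it on its own) that comes to -82.5 kcal/mol. For the way back it gives a reverse barrier of 130.1 kcal/mol in electronic energy at B3LYP-D3/TZVP in the gas phase (above the product as the data set optimised it on its own).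

The verdicts can now be taken item by item. On the barrier: the blind forecast of 48.0 kcal/mol for the barrier in electronic energy at B3LYP-D3/TZVP in the gas phase (above the reactant as the data set optimised it on its own) was 0.3 kcal/mol too high, which counts as a hit. On the character of the saddle point: the blind forecast that the transition state would be central holds: the transition state is central. On the ring bond: the blind forecast of 2.05 Å for C3-C2 at the transition state was 0.36 Å too long. On the nitrogen-nitrogen bond: the forecast of 1.95 Å for N4-N8 was 0.18 Å too long.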